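Start with what the drawings fix and ask what they leave open. In `CC(C)[CH:7]=[C:6]=O`, a ketene, C7 carries an isopropyl group and one hydrogen, while C6 next to it is bonded to C7 and to its own oxygen and to nothing else. In `CC(C)[CH:8]=[O:2]`, an aldehyde, C8 carries an isopropyl group and one hydrogen and is double-bonded to O2. Each molecule thus brings one isopropyl group, and each group stands directly on or beside an atom that has to react.

Which bonds have to change? The C7-C8 bond forms and the C6-O2 bond forms, which makes two new bonds. C7-C6 drops to a single bond, and C8-O2 drops to a single bond. The whole change reads `CC(C)[CH:7]=[C:6]=O.CC(C)[CH:8]=[O:2]>>CC(C)[C@@H:7]1[C:6](=O)[O:2][C@@H:8]1C(C)C`. The product is a lactone with a four-membered ring, and its two isopropyl groups end up on neighbouring ring carbons.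

Where, then, is the fork? Both paths make the same bonds, which means the bond list cannot separate them. They go by the names of their products: the cis lactone `CC(C)[C@H:8]1[O:2][C:6](=O)[C@H:7]1C(C)C` and the trans lactone `CC(C)[C@@H:8]1[O:2][C:6](=O)[C@H:7]1C(C)C`. The labelled drawings differ in the configuration at C8 alone. Does a difference in the product reach back to the barrier? The drawings cannot say, and a reader has to ask what one might argue before any calculation.

The forecaster reasoned that the carbon-carbon bond would still be long at the saddle point, and that contact between the two isopropyl groups would count for little there. It thought that the orientation of the aldehyde would matter more. It argued that the approach toward the cis lactone would offer a favourable electrostatic and orbital alignment. It judged that the trans approach would lose part of that alignment. The forecaster expected that the cis lactone path would have the lower barrier.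

The convention comes first: barriers are counted from the separated molecules; unless something else is named they are given in electronic energy, in the gas phase, at ωB97M-V/def2-TZVP//B3LYP-D3(BJ)/def2-SVP. The blind forecast that the cis lactone path would have the lower barrier does not hold: the barrier in electronic energy above the separated molecules at ωB97M-V/def2-TZVP//B3LYP-D3(BJ)/def2-SVP in the gas phase on the cis lactone path, 23.1 kcal/mol, and that on the trans lactone path, 22.2 kcal/mol, are about the same.

How wide is the gap, exactly? The barrier in electronic energy above the separated molecules at ωB97M-V/def2-TZVP//B3LYP-D3(BJ)/def2-SVP in the gas phase of the trans lactone path and that of the cis lactone path lie 0.9 kcal/mol apart, which counts as about the same. Can a winner be named from these two barriers? The trans lactone path and the cis lactone path lie too close to name a winner.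

Do the two saddle points still differ in structure, whatever their energies? Bond orders are Wiberg bond orders in the IAO basis and charges are IAO charges, at B3LYP-D3(BJ)/def2-SVP. Where does each saddle point stand on the way from reactants to product? The transition state is early in both paths. Which measures of the two structures are worth comparing? The two paths are about the same in the share of its change in bond order that C7-C8 has made, the charge on C7, the charge on C6 and the charge on C8, all at the transition state.

The next bond to examine is the one between the aldehyde oxygen and the central ketene carbon. For C6-O2, the share of its change in bond order that C6-O2 has made at the transition state of the trans lactone path, 45%, is larger than that at the transition state of the cis lactone path, 39%. What of the oxygen atom itself, at the end of that bond? For O2, the charge on O2 at the transition state of the cis lactone path, -0.42 e, is more negative than that at the transition state of the trans lactone path, -0.38 e.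

A sceptic would now leave the saddle points and look at the two ends of the reaction. What separates the products, measured from the relaxed molecules of each side? The reaction energy in electronic energy between the separate, relaxed molecules of the two sides at ωB97M-V/def2-TZVP//B3LYP-D3(BJ)/def2-SVP in the gas phase on the trans lactone path, -36.2 kcal/mol, is lower than that on the cis lactone path, -32.2 kcal/mol.

One question remains: how do the two barriers look at the level used for the geometries? The reader can set this second pair beside the first. The barrier in electronic energy above the separated molecules at B3LYP-D3(BJ)/def2-SVP in the gas phase on the trans lactone path, 18.8 kcal/mol, is lower than that on the cis lactone path, 19.9 kcal/mol.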